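`C[N:4]1[CH2:8][C@:3](C)(c2cccc(C(F)(F)F)c2)[C:5]1=O`

Student: How high is the barrier for this step, and how far does that number differ from one level of theory to another?

Tutor: The bonds C3-C5 and C8-N4 have to break in `C[N:4]1[CH2:8][C@:3](C)(c2cccc(C(F)(F)F)c2)[C:5]1=O>>C[N:4]=[C:5]=O.C[C:3](c1cccc(C(F)(F)F)c1)=[CH2:8]`. Read the left side with care. N4, C8, C3 and C5 make up a four-membered ring. N4 carries a methyl group and C8 is a methylene carbon. C3 carries a methyl group and an aryl ring with a trifluoromethyl group, and C5 carries the carbonyl oxygen. Now read the right side, where the ring is gone and two separate molecules stand. C3-C8 rises to a double bond in the alkene. N4-C5 rises to a double bond in the isocyanate, and C5 keeps its oxygen.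

The step drawn here, read from left to right, is a [2+2] cycloreversion of a beta-lactam to an alkene and an isocyanate.

The structures all come from one optimisation level: the saddle point and the minima on both sides were optimised at B3LYP-D3(BJ)/def2-SVP, and every other level in this answer is a single point on those structures. That leaves three questions. How high does the saddle point stand above the reactant? How large is the reaction energy between the two sides? And how far do these numbers differ from level to level?

Unless something else is named, barriers are counted from the reactant at its lowest located minimum and given in electronic energy, in the gas phase, at B3LYP-D3(BJ)/def2-SVP. Taking the ring apart costs a barrier of 57.0 kcal/mol above the reactant at its lowest located minimum, in electronic energy at B3LYP-D3(BJ)/def2-SVP in the gas phase. For the whole step the calculation finds a 17.0 kcal/mol reaction energy between the separate, relaxed molecules of the two sides, in electronic energy at B3LYP-D3(BJ)/def2-SVP in the gas phase.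

What does the barrier come to when the dispersion term is taken out and the basis set stays in place? That single point gives a barrier of 57.7 kcal/mol above the reactant at its lowest located minimum, in electronic energy at B3LYP/def2-SVP//B3LYP-D3(BJ)/def2-SVP in the gas phase. Beside it stands a 10.6 kcal/mol reaction energy between the separate, relaxed molecules of the two sides, in electronic energy at B3LYP/def2-SVP//B3LYP-D3(BJ)/def2-SVP in the gas phase. At B3LYP-D3(BJ)/def2-SVP, in electronic energy, the D3(BJ) dispersion term moves the barrier, counted from the reactant at its lowest located minimum, by 0.7 kcal/mol: the two values count as about the same.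

What happens when the dispersion term stays and the basis set is a different one? This single point brings a barrier of 55.1 kcal/mol above the reactant at its lowest located minimum, in electronic energy at B3LYP-D3(BJ)/6-31G(d)//B3LYP-D3(BJ)/def2-SVP in the gas phase. Its counterpart for the whole step is a 17.2 kcal/mol reaction energy between the separate, relaxed molecules of the two sides, in electronic energy at B3LYP-D3(BJ)/6-31G(d)//B3LYP-D3(BJ)/def2-SVP in the gas phase. Set against B3LYP-D3(BJ)/def2-SVP, B3LYP-D3(BJ)/6-31G(d)//B3LYP-D3(BJ)/def2-SVP lowers the barrier, counted from the reactant at its lowest located minimum, by 1.9 kcal/mol; both barriers are in electronic energy in the gas phase.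

Two further levels differ from the level of the geometries in both functional and basis set. Each is again a single point on the structures we began with. The first of them yields a barrier of 59.5 kcal/mol above the reactant at its lowest located minimum, in electronic energy at M06-2X/6-311+G(d,p)//B3LYP-D3(BJ)/def2-SVP in the gas phase. For the whole step it yields a 16.3 kcal/mol reaction energy between the separate, relaxed molecules of the two sides, in electronic energy at M06-2X/6-311+G(d,p)//B3LYP-D3(BJ)/def2-SVP in the gas phase. Set against B3LYP-D3(BJ)/def2-SVP, M06-2X/6-311+G(d,p)//B3LYP-D3(BJ)/def2-SVP raises the barrier, counted from the reactant at its lowest located minimum, by 2.5 kcal/mol; both barriers are in electronic energy in the gas phase.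

The second of them yields a barrier of 59.0 kcal/mol above the reactant at its lowest located minimum, in electronic energy at PBE0-D3(BJ)/def2-TZVP//B3LYP-D3(BJ)/def2-SVP in the gas phase. For the whole step it yields a 19.6 kcal/mol reaction energy between the separate, relaxed molecules of the two sides, in electronic energy at PBE0-D3(BJ)/def2-TZVP//B3LYP-D3(BJ)/def2-SVP in the gas phase. Set against B3LYP-D3(BJ)/def2-SVP, PBE0-D3(BJ)/def2-TZVP//B3LYP-D3(BJ)/def2-SVP raises the barrier, counted from the reactant at its lowest located minimum, by 2.0 kcal/mol; both barriers are in electronic energy in the gas phase.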